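On seeing `CC(=O)N[C:6](/[CH:5]=[CH:3]/CCC[CH:1]=[CH2:2])=[CH2:7]>>CC(=O)N[C:6]1=[CH:5][C@@H:3]2CCC[C@H:1]2[CH2:2][CH2:7]1`, the forecaster thought of a diene and an alkene tied into one chain. The step drawn here, read from left to right, is an intramolecular Diels-Alder reaction.

The drawing settles the connections. The diene runs from C7 through C6 and C5 to C3, and C6 carries the acetamido group through its nitrogen. The alkene is C1-C2, and a tether of three carbons joins C1 to C3. Both C7 and C2 are methylene ends, while C3 and C1 each carry one hydrogen. Two bonds form, C3-C1 and C7-C2. C5-C6 rises to a double bond, and C3-C5, C6-C7 and C1-C2 each drop to a single bond. In the drawn product a five-membered ring is fused to a six-membered ring.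

How high should the barrier be? The forecaster reasoned that the acetamido nitrogen would donate into the diene and make it more nucleophilic. It thought that the unactivated terminal alkene would offer no acceptor, so that the electronic push-pull would stay weak. The forecaster judged that the donor and the intramolecular preorganization would lower the barrier a little, and that reaching the s-cis diene and folding the tether would raise it somewhat. It concluded that the barrier would stay in the range of a plain diene with a plain alkene.

What should the two forming bonds look like at the transition state? The forecaster reasoned that the short tether would hold C3 and C1 close. It expected C3-C1 to be the shorter of the two and C7-C2 the longer. The forecaster thought that the donor on C6 would favour C7-C2 and would be unable to override the tether.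

Where on the path should the saddle point sit? The forecaster expected it near the middle.

Now the calculation, and first the nature of the path. The path runs in one stage. The saddle point has a single imaginary frequency of 498i cm-1. C3-C1 makes up 43% of the stretching of the two forming bonds in the imaginary mode, and C7-C2 makes up 57% of the stretching of the two forming bonds in the imaginary mode.

How high is the climb? The setting, unless another is named: electronic energy, ωB97M-V/def2-TZVP//B3LYP-D3(BJ)/def2-SVP, the gas phase, with a barrier measured from the reactant at its lowest located minimum. In the calculation, on the geometries optimised at B3LYP-D3(BJ)/def2-SVP, the saddle point's and those of the minima on both sides, the barrier in electronic energy above the reactant at its lowest located minimum in the gas phase comes to 24.4 kcal/mol at B3LYP-D3(BJ)/def2-SVP, 28.4 kcal/mol at B3LYP/6-31G(d), 26.4 kcal/mol at M06-2X/6-31G(d), 30.7 kcal/mol at ωB97X-D/def2-TZVP and 29.5 kcal/mol at ωB97M-V/def2-TZVP. The blind forecast of 25.0 kcal/mol for the barrier in electronic energy above the reactant at its lowest located minimum at ωB97M-V/def2-TZVP//B3LYP-D3(BJ)/def2-SVP in the gas phase was 4.5 kcal/mol too low.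

Does a polar continuum around the molecule move that figure? At B3LYP-D3(BJ)/def2-SVP, in electronic energy, the SMD (solvation model based on density) continuum model of acetonitrile in place of the gas phase moves the barrier, counted from the reactant at its lowest located minimum, by 0.2 kcal/mol: the two values count as about the same. Over the whole step, the calculation has a reaction energy of -35.8 kcal/mol in electronic energy between the reactant and the product, each at its lowest located minimum at ωB97M-V/def2-TZVP//B3LYP-D3(BJ)/def2-SVP in the gas phase.

Next come the lengths, one bond at a time. The optimised saddle point has C3-C1 measuring 2.24 Å at the transition state. The forecast of 2.22 Å for C3-C1 was 0.02 Å too short, which counts as a hit. The second new bond appears as C7-C2 measuring 2.23 Å. The forecast of 2.32 Å for C7-C2 was 0.09 Å too long, which counts as a hit. The finished bonds appear as C3-C1 measuring 1.53 Å at the product end of the path and C7-C2 measuring 1.54 Å.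

That leaves the position of the saddle point on the path. Bond orders are Wiberg bond orders in the IAO basis and charges are IAO charges, at B3LYP-D3(BJ)/def2-SVP. The new bonds stand at C3-C1 with a bond order of 0.33 at the transition state and C7-C2 with a bond order of 0.39. Along the diene, the same structure has C3-C5 with a bond order of 1.50, C5-C6 with a bond order of 1.31 and C6-C7 with a bond order of 1.44. The alkene carbons have C1-C2 with a bond order of 1.52. In terms of progress, C3-C1 has made 34% of its change in bond order, and C7-C2 has made 39% of its change in bond order. On average the two forming bonds stand at 36% of their change in bond order, with a synchronicity of 0.93 at the transition state. The blind forecast that the transition state would be central does not hold: the saddle point is early.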